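Notes to self on the ring opening of `[H]/N=[C:4]1\[O:8][CH2:2][C@@H:5]1O`, which gives `O[CH:5]=[CH2:2]` and `N=[C:4]=[O:8]`.

Start with what the drawing shows. The reactant is a four-membered ring made of C4, O8, C2 and C5. C4 carries an imine nitrogen outside the ring, and that nitrogen bears a hydrogen. O8 is the ring oxygen and sits between C4 and C2. C2 is a plain methylene group. C5 is the stereocentre and carries a hydroxyl group; it closes the ring back to C4. Every ring atom is a reacting atom, so the transition state has a ring of four atoms.

Now the bookkeeping. C5-C4 breaks and C2-O8 breaks; these are opposite sides of the ring. The other two sides stay and end up inside the fragments. C5-C2 rises to a double bond in the enol product, with the hydroxyl group still on C5. O8-C4 rises to a double bond in the second product, where C4 is doubly bonded to the nitrogen on one side and to O8 on the other. One ring in, two molecules out, no atoms shifted between them.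

Questions to carry along the path. How high is the barrier? Where on the path does the transition state lie? Do the two breaking bonds change in one stage or in two? And how far has each of them come at the top?

Conventions before any number: what follows is electronic energy at B3LYP-D3(BJ)/def2-SVP in the gas phase wherever nothing else is named, with each barrier counted from the minimum at the reactant end of the path. Also, the bond orders are of Wiberg's kind, in the IAO basis.

Begin at the reactant end and look at the two ring bonds that have to go. The calculation gives this starting picture of them: 2% into the stretch of the path in which the bonds change, the electronic energy at B3LYP-D3(BJ)/def2-SVP in the gas phase stands at 15.7 kcal/mol above the minimum at the reactant end of the path; C5-C4 is 1.50 Å long (bond order 0.93), C2-O8 is 1.73 Å long (0.82).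

Next thing to locate is the top. According to the calculation, the transition state lies at 47% of the stretch of the path in which the bonds change. By the same calculation, judged by how far the bond changes have come, the transition state is central.

What do the two breaking bonds look like just past that point? Here the thing to watch is how much bond order remains in each. The calculation finds that 51% into the stretch of the path in which the bonds change, the electronic energy at B3LYP-D3(BJ)/def2-SVP in the gas phase stands at 45.8 kcal/mol above the minimum at the reactant end of the path; C5-C4 is 1.78 Å long (bond order 0.49), C2-O8 is 2.21 Å long (0.16).

For each bond there is also a marker of its own along the path. For the carbon-oxygen bond the calculation finds that C2-O8 is half changed at 38% of the stretch of the path in which the bonds change. For the carbon-carbon bond it finds that C5-C4 is half changed at 52% of that stretch. At the top itself, C2-O8 is further along than C5-C4 at the transition state.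

One stage or two? The calculation finds that along the path the bonds change in one stage.

Last, the height. The path's own level gives a 46.6 kcal/mol barrier in electronic energy above the minimum at the reactant end of the path at B3LYP-D3(BJ)/def2-SVP in the gas phase. A single point on the same geometries gives a 50.2 kcal/mol barrier in electronic energy above the minimum at the reactant end of the path at ωB97M-V/def2-TZVP//B3LYP-D3(BJ)/def2-SVP in the gas phase.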